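Groups first. In `Cl[C:9]#[N+:6][O-:3]`, a nitrile oxide, a chlorine sits on the carbon end, C9. C9 is triply bonded to N6, which carries the formal plus charge, and N6 holds O3, which carries the formal minus charge. In `CC(C)(C)[C:5](c1ncco1)=[S:1]`, a thioketone, the thiocarbonyl carbon C5 bears a tert-butyl group and an oxazole ring. The oxazole is joined to C5 through the ring carbon that lies between the ring nitrogen and the ring oxygen. S1 is double-bonded to C5 and has no other neighbour.

The two ends of the nitrile oxide add across the carbon-sulfur double bond in one step. C9-S1 forms between the chlorine-bearing carbon and the sulfur, and O3-C5 forms between the oxide oxygen and the thiocarbonyl carbon. C9-N6 drops to a double bond, and S1-C5 drops to a single bond. What comes out is `CC(C)(C)[C@:5]1(c2ncco2)[O:3][N:6]=[C:9](Cl)[S:1]1`, with a new ring of five atoms closed by the two new bonds. C5 now bears both O3 and S1 and is a stereocentre as drawn, C9 now bears S1 next to its chlorine, and neither N6 nor O3 carries a formal charge any more.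

This reaction's class has a card (the numbers of one class's reactions, counted together), which rests on 34 reactions of our own computing; each is, as drawn, a 1,3-dipolar cycloaddition of a nitrile oxide to a thiocarbonyl group; these reactions all pair a nitrile oxide with a thioaldehyde whose thioformyl group stands on a saturated carbon or an aromatic ring, or a thioketone; each holds 11 to 21 non-hydrogen atoms in all. Measured from the separated molecules, every barrier here is an electronic energy at ωB97M-V/def2-TZVP//B3LYP-D3(BJ)/def2-SVP in the gas phase. With 3.5 kcal/mol as their median, eight of ten of the card's barriers fall between 1.7 kcal/mol and 5.5 kcal/mol. The card's test on itself: each member is left out in turn and given the median of the others; the mean absolute error is 1.2 kcal/mol, and 79% of the estimates lie within two kcal/mol. Left out in its turn, this reaction is given 3.6 kcal/mol. Calculated, this reaction's barrier is 1.3 kcal/mol. This reaction's barrier falls under the lower end of the span of eight of ten of the card's barriers. Estimate and calculation lie 2.3 kcal/mol apart, the estimate too high; on the mean the card errs by 1.2 kcal/mol, so this miss is the larger. At the saddle point, C9-S1 spans 2.35 Å to 2.49 Å over the card's middle eight tenths, is estimated at 2.43 Å and calculated at 2.45 Å; O3-C5 spans 2.34 Å to 2.57 Å over the card's middle eight tenths, is estimated at 2.47 Å and calculated at 2.65 Å.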